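`C/[N:5]=[N+:8](\C)[N-:9]c1c(F)c(F)c(F)c(F)c1F.FC(F)(F)[C:7]#[CH:6]`

Five atoms make up the ring in which the bonds change: N5, N8 and N9 from one molecule, C6 and C7 from the other. On the board we have `C/[N:5]=[N+:8](\C)[N-:9]c1c(F)c(F)c(F)c(F)c1F.FC(F)(F)[C:7]#[CH:6]>>C[N:5]1[N:8](C)[N:9](c2c(F)c(F)c(F)c(F)c2F)[C:7](C(F)(F)F)=[CH:6]1`. The step drawn here, read from left to right, is a 1,3-dipolar cycloaddition of an azimine to an alkyne. Partner A is `C/[N:5]=[N+:8](\C)[N-:9]c1c(F)c(F)c(F)c(F)c1F`, which bears N5, N8 and N9, and partner B is `[CH:6]#[C:7]C(F)(F)F`, which bears C6 and C7.

Reading the drawing, two new bonds have to form, N5-C6 and N9-C7, and the ring closes through them. In the same step N5-N8 drops to a single bond and the triple bond C6-C7 becomes a double bond. Now the neighbours: a methyl group sits on N5 and another on N8, the pentafluorophenyl ring sits on N9, the trifluoromethyl group sits on C7, and C6 carries a hydrogen. That leaves us with open questions. Does the path pass through an intermediate, or do both new bonds arise in a single passage? Which partner gives electrons, and what does it cost to bend each partner into shape?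

Let us go to the saddle point, and agree on our terms for the bonds. By bond order is meant the Wiberg bond order in the IAO basis, by charge the IAO charge, at B3LYP-D3(BJ)/def2-SVP. The calculation locates a saddle point with a single imaginary frequency of 384i cm-1, and the path runs in one stage. Which of the two new bonds has come further, the one at the hydrogen-bearing carbon or the one at the carbon with the trifluoromethyl group? The optimised structure has lengths of 1.95 Å for N5-C6 and 2.54 Å for N9-C7 at the transition state. Against these we set an N5-C6 distance of 1.41 Å at the product end of the path and an N9-C7 distance of 1.43 Å. Returning to the transition state, we read a bond order of 0.42 for N5-C6 at the transition state and a bond order of 0.19 for N9-C7. The three remaining bonds of the ring stand at a bond order of 1.28 for N5-N8, a bond order of 2.46 for C6-C7 and a bond order of 1.34 for N8-N9.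

How far has each new bond travelled? N5-C6 has covered 38% of the way to its product bond order, and N9-C7 has covered 19% of the way to its product bond order. Along the path N9-C7 lags behind N5-C6. Where does the saddle point lie between the two ends? The two forming bonds have made 28% of their change in bond order on average at the transition state, and the saddle point is early.

Now the electrons. Partner A has given up 0.16 e of charge at the transition state, and partner B has taken up 0.16 e of charge at the transition state. The frontier orbitals speak to the same question: the gap from the HOMO of partner B to the LUMO of partner A at B3LYP-D3(BJ)/def2-SVP, 7.2 eV, is larger than the gap from the HOMO of partner A to the LUMO of partner B at B3LYP-D3(BJ)/def2-SVP, 5.8 eV.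

The bending comes next, and with it the energies. The level is ωB97M-V/def2-TZVP//B3LYP-D3(BJ)/def2-SVP in the gas phase and the energies are given in electronic energy, unless something else is named; a barrier is counted from the complex of the two partners. For the two partners, the electronic distortion energy of partner A at B3LYP-D3(BJ)/def2-SVP in the gas phase, 9.0 kcal/mol, is smaller than that of partner B, 13.9 kcal/mol. How high is the barrier? The calculation gives a barrier in electronic energy above the complex of the two partners at ωB97M-V/def2-TZVP//B3LYP-D3(BJ)/def2-SVP in the gas phase that comes to 21.0 kcal/mol. And where does the step end? It closes with a reaction energy in electronic energy between the minima at the two ends of the path at ωB97M-V/def2-TZVP//B3LYP-D3(BJ)/def2-SVP in the gas phase that comes to -53.0 kcal/mol.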